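Student: When somebody quotes the barrier of this rearrangement, which number is meant?

Start with the ring of atoms in which the bonds change. In `CO[C:9](=[CH2:6])[O:2][CH2:1][C:7](C(F)F)=[CH2:3]` the chain runs from C6 to C9, O2, C1, C7 and C3, and at the transition state these six reacting atoms form a ring with a chair shape. C6-C3 forms and O2-C1 breaks. C9-O2 rises to a double bond and so does C1-C7, while C6-C9 drops to a single bond and C7-C3 drops to a single bond as well. The product is `CO[C:9]([CH2:6][CH2:3][C:7](C(F)F)=[CH2:1])=[O:2]`. There is one saddle point, then. How high does it lie, and how does the answer depend on the kind of energy and on the point from which we count?

An energy needs a convention: the level is ωB97M-V/def2-TZVP//B3LYP-D3(BJ)/def2-SVP in the gas phase and the energies are given in electronic energy, unless something else is named; a barrier is counted from the reactant at its lowest located minimum. With that settled, the calculation finds a barrier in electronic energy above the reactant at its lowest located minimum at ωB97M-V/def2-TZVP//B3LYP-D3(BJ)/def2-SVP in the gas phase that comes to 23.4 kcal/mol.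

Now walk through the kinds of energy. With the vibrations of the resting molecule included, going from electronic energy to electronic energy with zero-point energy at B3LYP-D3(BJ)/def2-SVP in the gas phase lowers the barrier, counted from the reactant at its lowest located minimum, by 1.2 kcal/mol. One station on, going from electronic energy to enthalpy at B3LYP-D3(BJ)/def2-SVP in the gas phase lowers the barrier, counted from the reactant at its lowest located minimum, by 1.4 kcal/mol. The free energy of activation is the difference in free energy between the transition state and the chosen starting point, and it is the quantity that enters the rate constant. For this step the same saddle point shows a barrier in free energy (harmonic, 1 atm) above the reactant at its lowest located minimum at ωB97M-V/def2-TZVP//B3LYP-D3(BJ)/def2-SVP in the gas phase that comes to 22.8 kcal/mol. What happens when the low modes are treated after Grimme? There the result is a barrier in free energy (low modes after Grimme, 1 atm) above the reactant at its lowest located minimum at ωB97M-V/def2-TZVP//B3LYP-D3(BJ)/def2-SVP in the gas phase that comes to 22.4 kcal/mol.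

Next comes the starting point of the count. The path that leads back from the saddle point ends in a minimum of its own, and a barrier can be counted from there too. Counted that way, the optimised structures yield a barrier in electronic energy above the minimum at the reactant end of the path at ωB97M-V/def2-TZVP//B3LYP-D3(BJ)/def2-SVP in the gas phase that comes to 19.0 kcal/mol.

The standard state remains. For it the same saddle point has a barrier in free energy (harmonic, 1 M) above the reactant at its lowest located minimum at ωB97M-V/def2-TZVP//B3LYP-D3(BJ)/def2-SVP in the gas phase that comes to 22.8 kcal/mol.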